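Which bonds have to be made and which broken in `C1CO[B:7]([CH2:2][CH:8]=[CH2:9])O1.FC(F)[CH:3]=[O:5]>>FC(F)[C@H:3]([CH2:9][CH:8]=[CH2:2])[O:5][B:7]1OCCO1`? Two bonds have to be made, C9-C3 and B7-O5, and one has to be broken, C2-B7. As drawn, from left to right, this step is an allylboration of an aldehyde.

Take the boron compound on the left. B7 sits in a five-membered ring with two oxygens and two methylene carbons, and its third bond goes to C2, a methylene carbon. What stands on C2? A three-carbon chain begins there: C2 is joined to C8, which bears one hydrogen, and C8 is double-bonded to C9, a terminal methylene end. Now the aldehyde. C3 carries one hydrogen and a difluoromethyl group, and it is double-bonded to O5. Where does the new carbon-carbon bond form? You have to look at the far end of the chain: C9 is the atom that bonds to C3, while C2, the atom on boron, is the one that parts from B7. Now go along the chain. C9-C8 drops to a single bond, and C8-C2 rises to a double bond. O5-C3 drops to a single bond as well. At the saddle point the calculation has the six reacting atoms C9, C8, C2, B7, O5 and C3 in a ring, a chair. What is new in the product? C3 is now a stereocentre with four different groups: hydrogen, the difluoromethyl group, O5 and the chain through C9. B7 bears three oxygens, with its ring intact.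

Counted from the complex of the two partners: electronic energies, gas phase, geometries from B3LYP-D3(BJ)/def2-SVP throughout. The two molecules first bind to a complex that lies 9.9 kcal/mol below them at B3LYP-D3(BJ)/def2-SVP; the saddle point lies above that complex and 2.2 kcal/mol below the separated molecules: hence the barriers here count from the complex. One caution: in a basis of this size each partner borrows the other's basis functions once the two are close, which lowers the complex and the transition state by a few kcal/mol against the separated molecules (basis-set superposition). +2.6 kcal/mol: by so much this step's barrier moves from B3LYP-D3(BJ)/def2-SVP, 7.7 kcal/mol, to B3LYP-D3(BJ)/def2-TZVP, 10.3 kcal/mol. In its class, 112 steps computed alike, the same change comes to +3.2 kcal/mol in the median and to between +2.5 kcal/mol and +3.6 kcal/mol in eight of ten: this step lies inside that span. What to allow for on a next step of this class computed alike: 0.7 kcal/mol around the barrier at B3LYP-D3(BJ)/def2-SVP with the class's median added, as in eight of ten or more of these steps. For this step too the sum came within the allowance: 10.9 kcal/mol, 0.6 kcal/mol from its barrier at B3LYP-D3(BJ)/def2-TZVP; with nothing added the two barriers lie 2.6 kcal/mol apart; this step is itself among the 112 steps counted.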